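`[N-:4]=[N+:7]=[O:5].CC(C)(C)OC(=O)[C:8](C)=[CH2:3]>>CC(C)(C)OC(=O)[C@@:8]1(C)[N:4]=[N:7][O:5][CH2:3]1`

`[N-:4]=[N+:7]=[O:5].C[C:8](Oc1ccccc1)=[CH2:3]>>C[C@:8]1(Oc2ccccc2)[N:4]=[N:7][O:5][CH2:3]1`

Taken from left to right as drawn, the one reaction is a 1,3-dipolar cycloaddition of nitrous oxide to an alkene and so is the other.

The single change between the two members is the group on C8: the tert-butoxycarbonyl member carries a tert-butoxycarbonyl group there, attached through its carbonyl carbon, and the phenoxy member carries a phenoxy group, attached through its ether oxygen. On the left-hand side of each reaction stand two separate molecules. One is nitrous oxide, the chain N4, N7, O5 with N7 in the middle, a negative formal charge on N4 and a positive one on N7. The other is an alkene with the double bond C3-C8, where C3 is a terminal methylene carbon and C8 bears the varied group and a methyl group. On the right-hand side of each reaction stands one molecule, a five-membered ring running C8, N4, N7, O5, C3 and back to C8. The ring has two bonds that the left-hand side lacks: O5-C3 forms, and N4-C8 forms. C3-C8 drops to a single bond, O5-N7 drops to a single bond, and the formal charges on N4 and N7 are gone. No bond breaks outright. The varied group stands on C8 on both sides, directly on an atom whose bonds change: on the left-hand side at one end of the double bond, on the right-hand side on the ring carbon bonded to N4 and C3.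

Reaction energies are ranked with their signs, the more negative being the lower, and not ranked at 1.0 kcal/mol or less apart; the reaction energies compared are electronic ones, from the single level B3LYP-D3(BJ)/def2-SVP; a reaction energy is, for both members, the difference between the separate, relaxed molecules of the two sides, left-hand side subtracted from right-hand side; reactants and products keep their gas-phase structures, and the solvent model is applied to these in a single-point calculation. In the gas phase the tert-butoxycarbonyl member shows a reaction energy of -4.1 kcal/mol, the phenoxy member one of -5.3 kcal/mol; the phenoxy member's reaction energy is the lower of the two, by 1.2 kcal/mol. The tert-butoxycarbonyl member has a reaction energy of -5.8 kcal/mol in a conductor-like polarizable continuum model of acetonitrile, the phenoxy member one of -6.7 kcal/mol; with a difference of 0.9 kcal/mol no lower member is named. Subtracting the tert-butoxycarbonyl member's reaction energy from the phenoxy member's gives the energy of a formal exchange: the phenoxy member's reaction forwards, the tert-butoxycarbonyl member's backwards. Between the gas phase and the conductor-like model of acetonitrile the shifts in reaction energy are -1.7 kcal/mol for the tert-butoxycarbonyl member, -1.4 kcal/mol for the phenoxy member: the difference goes from -1.2 kcal/mol to -0.9 kcal/mol, a change of 0.3 kcal/mol. For this class the count runs over 104 pairs, which draw on 119 reactions: one reaction energy shifts by 1.8 kcal/mol and a pair's difference by 0.6 kcal/mol (median sizes); in eight pairs out of ten the difference changes by 1.3 kcal/mol at most; ranking is possible in the gas phase for 76 pairs: in the conductor-like model of acetonitrile the ranking comes out the same in 65, opposite in 1, too close to call in 10; that count includes this pair. On a further pair from this class, the difference in the gas phase is kept as the estimate in the conductor-like model of acetonitrile, with 1.3 kcal/mol either way covering eight cases out of ten; of the 76 ranked pairs the ranking survives in 65; the 0.6 kcal/mol of a difference compares with 1.8 kcal/mol for a reaction energy on its own: at least double; agreement between the two settings is counted; the accuracy of the continuum model is a separate matter. The rule, applied to this pair, misses by 0.3 kcal/mol, within the 1.3 kcal/mol allowed; the phenoxy member lies lower in the gas phase, while in the conductor-like model of acetonitrile no lower member can be named.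

How often such an estimate holds was counted on some computed cases of the class; for further cases it may hold less often.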